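`[F:8]C([c:12]1[c:3](-[n:2]2[c:7]([n:1]c[cH:4]2)[C:5](=[O:11])Nc2ccc(S(=O)(=O)N3CCCC3)cc2)[cH:9]ccc1)(F)F`
`FC(F)([F:17])[c:22]1[c:20]([cH:18]c(cc1)Cl)-[c:21]1[c:13](cc(-c2ccnc(n2)N)[nH:15]1)C(=[O:19])N`

The part that moves is the bond N2-C3 in `[F:8]C([c:12]1[c:3](-[n:2]2[c:7]([n:1]c[cH:4]2)[C:5](=[O:11])Nc2ccc(S(=O)(=O)N3CCCC3)cc2)[cH:9]ccc1)(F)F` (case A) and the bond C21-C20 in `FC(F)([F:17])[c:22]1[c:20]([cH:18]c(cc1)Cl)-[c:21]1[c:13](cc(-c2ccnc(n2)N)[nH:15]1)C(=[O:19])N` (case B). Each shows a turn about the bond that joins two aromatic rings, by way of the flat form. The drawings give the first task: read the atoms flanking each axis, which must pass one another in the turn. In both molecules the axis joins a benzene ring to a five-membered aromatic ring, and the flanking ring atoms carry the same kinds of neighbour. The differences at the moving part lie in the ring atoms themselves. In case A the five-membered ring is an imidazole, attached through its nitrogen N2, and the flanking atoms on that ring are both carbons. In case B it is a pyrrole, attached through its carbon C21, and one flanking atom is the ring nitrogen N15. Behind structures and energies stands OrbMol v2 (a neural network potential). Take case A first. Next to the axis of case A, C4 bears a hydrogen, C7 bears an acyl carbon, C9 bears a hydrogen and C12 bears a trifluoromethyl group. At the top C7 of case A faces C9 and C4 faces C12. The twist of one ring against the other of case A reads 6° at the top, against about 90° at the outset and about 90° at the finish. The torsion angle C7-N2-C3-C12 of case A is 169° at the top. Where C7 of case A passes C9, O11···H9 closes to 1.92 Å at the top. Where C4 of case A passes C12, the nearest approach is H4···F8 at 2.04 Å. The angle N2-C3-C12 of case A goes from 121° at the outset to 126° at the top and to 121° at the finish. A turn about C5-C7 of case A comes with the motion. Case B follows the same order. Next to the axis of case B, C22 bears a trifluoromethyl group, C18 bears a hydrogen, C13 bears an acyl carbon and N15 bears a hydrogen. At the top C13 of case B faces C18 and N15 faces C22. The twist of one ring against the other of case B reads 2° at the top, against about 60° at the outset and about 55° at the finish. At the top the torsion angle C13-C21-C20-C22 of case B comes to 176°. On the edge where C13 of case B faces C18, the closest contact at the top is O19···H18 at 2.06 Å. On the edge where N15 of case B faces C22, the closest contact at the top is H15···F17 at 2.07 Å. At the outset C21-C20 of case B is 1.48 Å, at the top 1.49 Å, at the finish 1.48 Å. The potential imitates ωB97M-V/def2-TZVPD. At the top the angle C21-C20-C18 of case B comes to 116°; it is 118° at the outset and 118° at the finish. The energies come next, beginning with the end points of each turn. The zero is the first minimum, with gas-phase electronic energy. End minus start of case A comes to 0.2 kcal/mol, and the two count as level. The end of case B lies at 0.2 kcal/mol against the start, which counts as level. The computation gives a barrier of 20.0 kcal/mol for case A and a 7.7 kcal/mol barrier for case B. Each barrier comes from one starting conformer only. In each molecule the top is the structure in which the two rings share a plane and both pairs of flanking atoms face each other. One transition state was located per molecule, and more may exist. Which of the two molecules has the higher barrier? Case A has the higher barrier, 12.3 kcal/mol above that of case B. Away from the axis, the amide nitrogen of case A carries a benzene ring bearing a sulfonyl group bound to a pyrrolidine nitrogen, whereas case B has an unsubstituted amide, an aminopyrimidine on the pyrrole and a chlorine on its benzene ring. These molecules differ in more than the groups beside the axis.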